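Question: for the hydroxyl shift `C/[C:3](O)=[C:4](/C)[CH:7](O)[OH:2]>>C[C:3](O)([OH:2])/[C:4](C)=[CH:7]/O`, what does a reader of the bare structures forecast for the saddle point and the barrier, and what does the calculation give?

The forecaster thought of the step as a hydroxyl group handed from one end of a three-carbon unit to the other. The drawn structures say this much. In the reactant `C/[C:3](O)=[C:4](/C)[CH:7](O)[OH:2]` the oxygen O2 is bonded to C7, and C3 and C4 share a double bond. In the product `C[C:3](O)([OH:2])/[C:4](C)=[CH:7]/O` O2 is bonded to C3, and the double bond lies between C4 and C7. So C7-O2 breaks and C3-O2 forms, C3-C4 drops to a single bond and C7-C4 rises to a double bond. The four reacting atoms C3, C4, C7 and O2 form a ring at the transition state.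

The forecaster reasoned that reactant and product hold the same kinds of carbon, so that the two sides should differ little in energy. From this balance, and from the like nature of the forming and the breaking bond, the forecaster concluded that the transition state would be central. It pictured O2 roughly equidistant from C3 and C7, with both partial carbon-oxygen bonds expected to be long and weak. The forecaster expected C3-O2 to be marginally the longer of the two, because it thought C3 the more substituted carbon. For the barrier, the forecaster argued that the orbital arrangement of a four-centre ring would be unfavourable and that the weak partial bonds would add to the cost. It thought that the lone pairs on O2 would help somewhat. The forecaster held that the other hydroxyl groups on C3 and C7 should stabilise positive character on the carbon unit, and that the methyl groups should add some further help.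

Now the calculation, geometry before energy. The saddle point shows 2.34 Å for C3-O2 and 2.27 Å for C7-O2 at the transition state. For what follows on bonding, bond orders are Wiberg bond orders in the IAO basis and charges are IAO charges, at B3LYP-D3(BJ)/def2-SVP on the data set's geometries. The calculation gives a C3-O2 bond order of 0.25 at the transition state and a C7-O2 bond order of 0.28. The carbon skeleton shows a C3-C4 bond order of 1.34 and a C7-C4 bond order of 1.40. On how far each carbon-oxygen bond has come: C3-O2 has made 25% of its change in bond order, and C7-O2 has made 71% of its change in bond order. For the pair, on average the two forming and breaking bonds stand at 48% of their change in bond order. The calculation puts a charge of -0.85 e on O2, beside a charge of 0.37 e on C3 and a charge of 0.20 e on C7.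

For the energies a convention is needed: unless something else is named, an energy here is an electronic energy at B3LYP-D3/TZVP in the gas phase, and a barrier is counted from the reactant as the data set optimised it on its own. The energies are the RGD1 data set's own, at B3LYP-D3/TZVP; the set assigned the saddle point to this reaction with a trained classifier and reports no path followed from it at a DFT level; bond orders and charges are ours, at B3LYP-D3(BJ)/def2-SVP on the data set's geometries. The calculation gives a barrier of 50.2 kcal/mol in electronic energy at B3LYP-D3/TZVP in the gas phase (above the reactant as the data set optimised it on its own). Between the two sides it gives a reaction energy of -2.8 kcal/mol in electronic energy at B3LYP-D3/TZVP in the gas phase (between the molecules of the two sides, each as the data set optimised it on its own). For the back reaction it gives a reverse barrier of 53.0 kcal/mol in electronic energy at B3LYP-D3/TZVP in the gas phase (above the product as the data set optimised it on its own).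

The verdicts come item by item. On the look of the saddle point: the blind forecast that the transition state would be central holds: this is a central transition state. On the forming bond: the blind forecast of 2.08 Å for C3-O2 at the transition state came out 0.26 Å too short. On the breaking bond: the forecast of 2.00 Å for C7-O2 came out 0.27 Å too short. On the height: the blind forecast of 45.0 kcal/mol for the barrier in electronic energy at B3LYP-D3/TZVP in the gas phase (above the reactant as the data set optimised it on its own) came out 5.2 kcal/mol too low.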